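Exam question: for the step below, which bonds have changed how far at the transition state, and how high is the barrier? The forecaster could see the structures, the bonds that change, the level and the medium, and it could see no number of the calculation. The step as drawn is `FC(F)(F)O[C:7]1=[C:5](Cl)[C:2](=[O:10])[C:8](=[O:3])[O:1]1>>[O+:3]#[C-:8].FC(F)(F)O[C:7](=[O:1])[C:5](Cl)=[C:2]=[O:10]`.

As drawn, from left to right, this step is a loss of carbon monoxide from a furan-2,3-dione to an alpha-oxoketene.

The ring has five atoms: O1, C8, C2, C5 and C7. C8 carries O3 and is bonded to O1 and to C2. C2 carries O10, C5 carries the chlorine, and C7 carries the trifluoromethoxy group. Two bonds break, O1-C8 and C8-C2, so C8 leaves the ring with O3 as the small molecule. In the same step O1-C7 rises to a double bond, C2-C5 rises to a double bond, C8-O3 rises to a triple bond and C5-C7 drops to a single bond. The chlorine stays on C5 and the trifluoromethoxy group stays on C7, so the open chain is the ketene of the right-hand side.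

The forecaster reasoned that mutual electron withdrawal by two carbonyl carbons should weaken C8-C2. Its breaking should let C2 relax into the ketene, so the forecaster expected that bond to be far along at the transition state. The forecaster judged O1-C8 to be a partly conjugated ester-type bond, and it expected a length a little beyond the normal one for an ester. The forecaster pictured O1 still bonded as the ring opens. With one bond mostly broken and the other only stretched, the transition state should sit roughly midway overall, as a central one. The forecaster judged the height of the barrier from the electron-poor ring and the stable small molecule released.

Now the calculation. The saddle point has a single imaginary frequency of 261i cm-1, and the path runs in one stage. How far apart are the atoms of the two breaking bonds at that point? The path opens with C8-C2 measuring 1.56 Å at the reactant end of the path and arrives at C8-C2 measuring 1.98 Å at the transition state. The forecast of 2.05 Å for C8-C2 was 0.07 Å too long, which counts as a hit. The bond to the ring oxygen starts with O1-C8 measuring 1.42 Å at the reactant end of the path and reaches O1-C8 measuring 2.20 Å at the transition state. The forecast of 1.62 Å for O1-C8 was 0.58 Å too short.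

Distances alone leave open how far each bond has changed, and bond orders speak to that; the bond orders are of Wiberg's kind, in the IAO basis and the charges are IAO charges, at B3LYP-D3(BJ)/def2-SVP. The optimised saddle point has a bond order of 0.16 for O1-C8 at the transition state and a bond order of 0.42 for C8-C2. Among the other bonds of the step it has a bond order of 1.63 for O1-C7, a bond order of 1.40 for C2-C5 and a bond order of 1.14 for C5-C7. O1-C8 has made 83% of its change in bond order, and C8-C2 has made 52% of its change in bond order. Along the path O1-C8 changes before C8-C2. The forecaster's guess that C8-C2 would be further along than O1-C8 at the transition state does not hold. The motion at the saddle point adds a further view of the two bonds: of the stretching of the two breaking bonds in the imaginary mode, C8-C2 makes up 82%. The two breaking bonds have made 68% of their change in bond order on average at the transition state. The blind forecast that the transition state would be central does not hold: this is a late transition state.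

What do the atoms around C8 carry on the way there? The ring oxygen goes from a charge of -0.32 e on O1 at the reactant end of the path to a charge of -0.43 e on O1 at the transition state. The departing carbon goes from a charge of 0.48 e on C8 at the reactant end of the path to a charge of 0.32 e on C8 at the transition state.

That leaves the energy of the step. What follows is enthalpy at ωB97M-V/def2-TZVP on geometries from B3LYP-D3(BJ)/def2-SVP in the gas phase wherever nothing else is named, with each barrier counted from the reactant at its lowest located minimum. The step as a whole comes with a reaction energy of 1.1 kcal/mol in enthalpy between the separate, relaxed molecules of the two sides at ωB97M-V/def2-TZVP//B3LYP-D3(BJ)/def2-SVP in the gas phase.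

Does a continuum medium move the barrier? Going from the gas phase to the SMD (solvation model based on density) continuum model of acetonitrile at B3LYP-D3(BJ)/def2-SVP, in electronic energy, raises the barrier, counted from the reactant at its lowest located minimum, by 2.6 kcal/mol. Going from the gas phase to the SMD (solvation model based on density) continuum model of toluene at B3LYP-D3(BJ)/def2-SVP, in electronic energy, raises the barrier, counted from the reactant at its lowest located minimum, by 1.7 kcal/mol.

Now the comparison across levels, and with it the height asked for in the question. With the saddle point and the minima on both sides kept as optimised at B3LYP-D3(BJ)/def2-SVP, the barrier in enthalpy above the reactant at its lowest located minimum in the gas phase comes to 16.0 kcal/mol at B3LYP-D3(BJ)/def2-SVP, 15.6 kcal/mol at B3LYP/6-31G(d), 16.1 kcal/mol at ωB97X-D/6-311+G(d,p), 17.6 kcal/mol at ωB97X-D/def2-TZVP and 15.4 kcal/mol at ωB97M-V/def2-TZVP. The blind forecast of 31.0 kcal/mol for the barrier in enthalpy above the reactant at its lowest located minimum at ωB97M-V/def2-TZVP//B3LYP-D3(BJ)/def2-SVP in the gas phase was 15.6 kcal/mol too high.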